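As drawn, `O=[N+]([O-])c1ccc([C:7]([CH:6]=[CH2:8])=[N+:3]=[N-:1])cc1>>O=[N+]([O-])c1ccc([C:7]2=[CH:6][CH2:8][N:1]=[N:3]2)cc1` puts three neighbours on C7: a ring carbon of a nitrophenyl group, C6 of a vinyl group, and N3 of a diazo group. The nitro group stands para to C7 on the benzene ring. C6 carries one hydrogen and C8, the methylene end of the vinyl group, carries two, on both sides of the arrow. In the reactant the formal positive charge lies on N3 and the formal negative charge on N1, so the open chain has N1 at one end and C8 at the other. The product has no formal charge on either nitrogen and holds a new five-membered ring. Its ring atoms, in turn, are C7, C6, C8, N1 and N3, and the nitrophenyl group stays on C7.

As drawn, from left to right, this step is a 1,5-electrocyclisation of a vinyldiazo compound to a 3H-pyrazole.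

The drawing names the changes. C8-N1 forms and closes the ring. C6-C7 rises to a double bond, and C8-C6 and C7-N3 each drop to a single bond. Between N3 and N1 the drawing shows a double bond on both sides.

The drawing leaves the energies open. How high is the path between its two minima? Where on that path does the transition state lie? Does the path run in one stretch or in several stages? How does the product end stand against the reactant end?

Unless something else is named, an energy here is an electronic energy at B3LYP-D3(BJ)/def2-SVP in the gas phase, and a barrier is counted from the minimum at the reactant end of the path. Similarly, by bond order is meant the Wiberg bond order in the IAO basis.

The distance to watch is the one between the two ends of the chain, C8 and N1. In the calculation, at 1% of the stretch of the path in which the bonds change the electronic energy at B3LYP-D3(BJ)/def2-SVP in the gas phase is 12.4 kcal/mol above the minimum at the reactant end of the path, with C8-N1 at 2.60 Å (bond order 0.11).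

The next thing to look for is the saddle point on the way to the ring. Where does it come? The transition state comes at 43% of the stretch of the path in which the bonds change. Judged by how far the bond changes have come, the transition state is early. The path has a single stage.

And how high is that saddle point? The calculation assigns it a barrier of 24.2 kcal/mol in electronic energy above the minimum at the reactant end of the path at B3LYP-D3(BJ)/def2-SVP in the gas phase. Beside it stands a barrier of 25.0 kcal/mol in electronic energy above the minimum at the reactant end of the path at ωB97M-V/def2-TZVP//B3LYP-D3(BJ)/def2-SVP in the gas phase.

Attention now returns to the new bond. At what point of the stretch has it gone through the middle of its change? C8-N1 reaches half of its change at 50% of the stretch of the path in which the bonds change.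

One further look at the ring-closing distance and the energy remains. At 77% of the stretch of the path in which the bonds change the electronic energy at B3LYP-D3(BJ)/def2-SVP in the gas phase is 11.0 kcal/mol above the minimum at the reactant end of the path, with C8-N1 at 1.83 Å (bond order 0.83). At 77% of that stretch the path is not yet at its end: the energy there lies 18.5 kcal/mol above the minimum at the product end of the path. For the whole step the calculation arrives at a reaction energy in electronic energy between the minima at the two ends of the path at B3LYP-D3(BJ)/def2-SVP in the gas phase that comes to -7.5 kcal/mol. On the same geometries the more reliable ωB97M-V/def2-TZVP gives this step a reaction energy of -14.5 kcal/mol.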